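`CSc1ccc(-c2ccccn2)c2c1[C:1](=[O:3])C[C@@H](C)C2.[RuH:5]<-1<-2<-3<-4<-5<-6(<-[c]7([cH]5[c]4(C)[cH]1[c]3(C)[cH]72)C)[N](S(=O)(=O)c1ccc(C)cc1)CC[NH2:4]6`

The organic partner is a tetralone whose aromatic ring carries a methylthio group and a pyridyl ring, and no bond yet ties it to the metal: its carbonyl carbon C1, double-bonded to O3, sits in the same drawing as a ruthenium hydride, with H5 on Ru5 and H4 on N4: `CSc1ccc(-c2ccccn2)c2c1[C:1](=[O:3])C[C@@H](C)C2.[RuH:5]<-1<-2<-3<-4<-5<-6(<-[c]7([cH]5[c]4(C)[cH]1[c]3(C)[cH]72)C)[N](S(=O)(=O)c1ccc(C)cc1)CC[NH2:4]6>>CSc1ccc(-c2ccccn2)c2c1[C@@H:1]([OH:3])C[C@@H](C)C2.[Ru:5]1<-2<-3<-4<-5<-6(<-[c]7(C)[cH]2[c]6(C)[cH]5[c]3([cH]47)C)[NH:4]CC[N]1S(c1ccc(cc1)C)(=O)=O`. Arrows in the drawing mark ligand atoms that lend electrons to the metal, and neighbouring carbons with arrows are held side-on as one unit. The two drawn molecules lie together as one complex at the start and at the end. Structures and energies rest on OrbMol v2, a neural network potential. In the starting complex Ru5 bears mesitylene and a tosylated ethylenediamine. The two nitrogens and their carbon bridge make a five-membered ring with Ru5. The step is the reduction of a carbonyl group by a ruthenium hydride and the amine bound beside it. As drawn, C1-H5 and O3-H4 form, and Ru5-H5 and N4-H4 break. The saturated ring of the tetralone already holds one stereocentre at its methyl-bearing carbon, and C1 is drawn as a second one at the end. This is one step of the cycle, from a complex taken as formed.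

The drawing leaves four things open. Does the ketone turn its aromatic ring towards the ring ligand of the metal, or away from it? Do the hydride and the proton cross in one stretch, or does a separate stop lie between them? How far has each hydrogen travelled at the saddle point, and what angle does each make between the atoms it leaves and meets? What does the crossing cost, and where does the energy finish?

In the arrangement computed, the aromatic ring on C1 faces the ring ligand of Ru5. The hydride is across at the transition state, and what remains is the move of the proton. At the saddle point Ru5-H5 reads 1.92 Å, and C1-H5 measures 1.21 Å at the transition state. N4-H4 stands at 1.18 Å at the transition state, and O3-H4 is 1.32 Å at the transition state. Around the two hydrogens, the frame reads as follows. At the saddle point O3-C1 stands at 1.32 Å, and Ru5-N4 is 2.09 Å in the transition structure. The angle Ru5-H5-C1 measures 149° at the transition state, and the angle N4-H4-O3 measures 164° at the saddle. The path runs through to the alcohol, and it is less sure that no ion pair, with the hydride alone moved, lies on the way behind a saddle point of its own. Bond lengths at the start and the end are left out, as too few were checked. OrbMol v2 mimics ωB97M-V with def2-TZVPD. The electronic energies include no zero-point energy, while a hydrogen moves in this step. The measure is gas-phase electronic energy, from the starting minimum; a small network taught on like steps at ωB97M-V/def2-TZVPD adjusted the electronic energies and left the geometries unchanged. The crossing carries an 18.0 kcal/mol barrier. The start is one located arrangement of the partners, in one conformer, which need not be the lowest. After the step, counted from the start, the final form is 7.1 kcal/mol higher. The alcohol complex faces a return barrier of 10.9 kcal/mol.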